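At the reactant end of the path, before any bond has started to change, the molecule is a sulfoxide with an unsaturated three-carbon chain on sulfur. Its labelled structure is `C[S@@:5]([CH2:4][C:9](c1ncco1)=[CH2:2])=[O:8]`, and the path ends at the isomer `C[S:5][O:8][CH2:2][C:9](c1ncco1)=[CH2:4]`. The step drawn here, read from left to right, is a [2,3]-sigmatropic rearrangement of an allylic sulfoxide or selenoxide (the Mislow-Evans type).

In the reactant, S5 carries three groups: a methyl group, the oxygen O8, drawn doubly bonded to it, and the methylene carbon C4. The configuration at S5 is drawn as defined, and S5 is the one stereocentre of the molecule. C4 bears two hydrogens and is joined by single bonds to S5 and C9. C9 is the middle carbon of the chain. It bears the oxazole ring and is drawn doubly bonded to C2, a terminal methylene carbon with two hydrogens. The oxazole ring is a five-membered ring of three carbons, one nitrogen and one oxygen. It is attached to C9 through the carbon that lies between its nitrogen and its oxygen. Among the reacting atoms, then, S5 bears the methyl group, C9 bears the ring, and C2 and C4 bear hydrogens alone.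

Along the path, C2-O8 forms, a new bond from the terminal methylene carbon to the sulfoxide oxygen, and C4-S5 breaks, which detaches sulfur from the chain at its original end. The other three bonds keep their atoms and change in order: C9-C4 rises to a double bond, C2-C9 drops to a single bond, and S5-O8 drops to a single bond. At the saddle point the reacting atoms C2, C9, C4, S5 and O8 form a ring of five atoms.

In the product, O8 is joined by single bonds to S5 and C2, and S5 keeps its methyl group. No configuration is drawn at S5 on this side. C2 now bears O8 and its two hydrogens, C9 still bears the oxazole ring, and C4 is the terminal methylene carbon. The carbon-carbon double bond has thus moved from one end of the chain to the other. Neither the oxazole ring nor the methyl group has a bond among those that change, and both structures are drawn free of formal charges.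

A bond's progress is the share made of its change in Wiberg bond order from end to end of the path; the energies, electronic, in the gas phase, at B3LYP-D3(BJ)/def2-SVP, count from the minimum at the reactant end of the path. The step has a barrier of 14.2 kcal/mol and a reaction energy of -7.4 kcal/mol. At the saddle point C2-O8 measures 2.03 Å (bond order 0.39) and C4-S5 measures 2.42 Å (bond order 0.40). There the two forming and breaking bonds have come 46% of their way on the mean; in its class, 96 steps computed alike, the median is 45% and eight of ten lie between 39% and 49%: this step lies inside that span. Halved at the median of their reaction energies, -10.2 kcal/mol, these steps show a median of 43% at the saddle points of the more downhill half and of 47% in the other half: in this class the bonds have come less far at the saddle points of the more downhill steps; this step is of the less downhill half. Its class beside two others computed alike, in the order of their median reaction energies; each gives that median and the median of how far the bonds have come at the saddle points: 58 steps of the kind a 1,3-dipolar cycloaddition of an azomethine imine to an alkyne: -58.4 kcal/mol, 24%; this step's own class, 96 steps: -10.2 kcal/mol, 45%; 59 steps of the kind a retro-Diels-Alder loss of carbon dioxide from the bicyclic adduct of a 2-pyrone and an alkene: -8.5 kcal/mol, 54%. In this step's class the bonds have come within 6 points of the class's median in eight of ten or more of the steps: so much to allow for on a next step of the class; less far the more downhill that next step is. A basis as small as def2-SVP describes oxidised sulfur poorly. On the same geometries the more reliable ωB97M-V/def2-TZVP gives this step a barrier of 26.4 kcal/mol and a reaction energy of +3.6 kcal/mol. In electronic energy the step is therefore uphill, not downhill. At ωB97M-V/def2-TZVP the median reaction energy for this step's class would be about -1 kcal/mol in place of -10.2 kcal/mol. At ωB97M-V/def2-TZVP the median reaction energy for the retro-Diels-Alder loss of carbon dioxide from the bicyclic adduct of a 2-pyrone and an alkene would be about -6 kcal/mol in place of -8.5 kcal/mol. In solution an allylic sulfoxide is as a rule more stable than its sulfenate, so that rearrangement usually runs slightly uphill.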